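`C[C:7]#[N+:9][S-:6].C[C:1](C)=[CH:8]C=O>>C[C:7]1=[N:9][S:6][C:1](C)(C)[C@H:8]1C=O`

`C[C:7]#[N+:9][S-:6].COC(=O)O[CH:8]=[C:1](C)C>>COC(=O)O[C@@H:8]1[C:7](C)=[N:9][S:6][C:1]1(C)C`

Each of the two reactions drawn here, read from left to right, is a 1,3-dipolar cycloaddition of a nitrile sulfide to an alkene.

The formyl member and the methoxycarbonyloxy member start from one and the same nitrile sulfide: a methyl group stands on C7, C7 is triply bonded to N9, and N9 is bonded to S6, with a positive charge drawn on N9 and a negative charge on S6. The two alkene partners share a core as well: C1 carries two methyl groups and is doubly bonded to C8, and C8 carries one hydrogen. In both reactions two bonds form, C7-C8 and S6-C1, and no bond breaks as drawn. C8-C1 drops to a single bond, and C7-N9 is drawn triple in the nitrile sulfide and double in the product. The one group that is changed stands on C8, an atom that takes a new bond. The formyl member has a formyl group there, joined through its carbon; the methoxycarbonyloxy member has a methoxycarbonyloxy group, joined through an oxygen atom to a carbonyl carbon that bears a methoxy group. Each product is a neutral five-membered ring of S6, C1, C8, C7 and N9, with a methyl group on C7, two methyl groups on C1, and the changed group on C8, which is drawn as a stereocentre.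

The energies at both levels rest on the geometries optimised at B3LYP-D3(BJ)/def2-SVP; gaps of 1.0 kcal/mol or less are left uncalled; the barriers are told in electronic energy, in the gas phase; the two barriers have one kind of zero: the separated molecules.

For the formyl member the barrier at B3LYP-D3(BJ)/def2-SVP is 2.8 kcal/mol, for the methoxycarbonyloxy member it is 8.1 kcal/mol: the formyl member has the lower one, by 5.3 kcal/mol.

The barriers at ωB97M-V/def2-TZVP are 6.1 kcal/mol for the formyl member and 13.5 kcal/mol for the methoxycarbonyloxy member: the formyl member has the lower one, by 7.4 kcal/mol.

The barriers move by +3.3 kcal/mol for the formyl member and by +5.4 kcal/mol for the methoxycarbonyloxy member between B3LYP-D3(BJ)/def2-SVP and ωB97M-V/def2-TZVP: the gap (the methoxycarbonyloxy member's barrier less the formyl member's) goes from +5.3 kcal/mol to +7.4 kcal/mol and so moves by 2.1 kcal/mol.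

With 522 pairs of 364 reactions of this class counted, 5.1 kcal/mol is the median size of a barrier's move and 0.4 kcal/mol that of a gap's; eight of ten gaps move by 0.8 kcal/mol or less; of the 284 pairs whose gap is called at B3LYP-D3(BJ)/def2-SVP, the order is kept at ωB97M-V/def2-TZVP by 243, turned round by none and too close to call for 41; the count holds this pair too.

Where a further pair of the class comes in, what the gap is at B3LYP-D3(BJ)/def2-SVP serves as the estimate at ωB97M-V/def2-TZVP, and 0.8 kcal/mol is what eight of ten keep within; a barrier by itself moves by 5.1 kcal/mol in the median, at least twice as far as a gap (0.4 kcal/mol); how true either level is lies outside these numbers.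

Here the gap moves by 2.1 kcal/mol and so lies beyond the 0.8 kcal/mol that eight of ten keep; the order of the two holds, with the formyl member the lower at B3LYP-D3(BJ)/def2-SVP as at ωB97M-V/def2-TZVP.

How often such an estimate holds was counted on some computed cases of the class; for further cases it may hold less often.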